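`C=C[C:8]#[N+:1][O-:3].CC[C:5](C)=[CH2:4]>>C=C[C:8]1=[N:1][O:3][C@:5](C)(CC)[CH2:4]1`

`[CH:8]#[N+:1][O-:3].CC[C:5](C)=[CH2:4]>>CC[C@@:5]1(C)[O:3][N:1]=[CH:8][CH2:4]1`

The two reactions drawn here belong to one class: read from left to right, each is a 1,3-dipolar cycloaddition of a nitrile oxide to an alkene.

Notes to self. The one change between the two drawings: the vinyl member has a vinyl group on C8, and the hydrogen member has a hydrogen atom there. C8 is the carbon end of the nitrile oxide, a chain of C8, N1 and O3, with a triple bond C8-N1, a formal plus charge on N1 and a formal minus charge on O3. The alkene is the same in both members: C4 is its methylene end, double-bonded to C5, and C5 carries a methyl group and an ethyl group. For both members, C8-C4 forms and O3-C5 forms, tying the two ends of the chain to the two alkene carbons. No pair of atoms comes apart. C4-C5 drops to a single bond, C8-N1 is a double bond in the product, and the formal charges are gone. The varied group sits directly on C8, an atom that takes on a new bond. Each product is a five-membered ring of C8, N1, O3, C5 and C4, with C5 as a stereocentre holding the methyl and ethyl groups. The varied group stays on C8 in the ring.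

Electronic energy and the level B3LYP-D3(BJ)/def2-SVP apply to every barrier here; both members' barriers are counted from the separated molecules; both media use one set of geometries, optimised in the gas phase; a gap is called only where it is larger than 1.0 kcal/mol.

The vinyl member comes to a barrier of 7.4 kcal/mol in the gas phase, the hydrogen member to one of 9.5 kcal/mol; the vinyl member's is the lower by 2.1 kcal/mol.

In a conductor-like polarizable continuum model of acetonitrile the calculation gives 8.8 kcal/mol for the vinyl member and 11.1 kcal/mol for the hydrogen member: the vinyl member has the lower barrier, by 2.3 kcal/mol.

Going from the gas phase to the conductor-like model of acetonitrile, the barrier of the vinyl member moves by +1.4 kcal/mol, that of the hydrogen member by +1.6 kcal/mol; the gap, the hydrogen member's barrier less the vinyl member's, goes from +2.1 kcal/mol to +2.3 kcal/mol: a move of 0.2 kcal/mol.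

Across 781 counted pairs of 884 reactions in this class, by size, the median move is 1.6 kcal/mol for a barrier and 0.3 kcal/mol for a gap, and eight gaps of ten move by 0.7 kcal/mol or less; where the gap is called in the gas phase, in 445 pairs, the order holds in the conductor-like model of acetonitrile in 388, turns in 1 and is too close to call in 56; this pair is among those counted.

Turning to a further pair of the class, carry the gap over from the gas phase to the conductor-like model of acetonitrile unchanged and allow 0.7 kcal/mol, which covers eight cases of ten; a single barrier is another matter: its median move, 1.6 kcal/mol, is at least twice the gap's, 0.3 kcal/mol; the 0.7 kcal/mol comes from the spread of the gaps' moves and says nothing of the error of the continuum model.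

With 0.2 kcal/mol, the move of this pair's gap lies within the allowance of 0.7 kcal/mol; the vinyl member has the lower barrier in the gas phase and in the conductor-like model of acetonitrile alike: the order holds.

How often such an estimate holds was counted on some computed cases of the class; for further cases it may hold less often.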